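How high is the barrier of this step, and what does that one number mean?

Let us begin with what is drawn: `C[Si](C)(C)Oc1ccc[c:1]([N+:4]#[C-:2])c1>>C[Si](C)(C)Oc1ccc[c:1]([C:2]#[N:4])c1`. On the left, C1 is a carbon of a benzene ring and carries N4, which is triple-bonded to the terminal carbon C2. N4 bears a formal positive charge and C2 a formal negative charge. On the right, C1 carries C2, and N4 is the end of the chain. A trimethylsiloxy group sits on the ring, meta to C1, so it stands on neither reacting atom. The bond C1-N4 breaks and the bond C1-C2 forms.

The step drawn here, read from left to right, is a rearrangement of an isocyanide to a nitrile.

The forecaster pictured C1 bridging C2 and N4 at the saddle point. The forecaster judged the meta siloxy group too remote to conjugate with the reacting atoms. It should neither help nor hinder that saddle point, and the barrier should lie close to that of an unsubstituted aryl isocyanide. The forecaster expected the nitrile to be considerably more stable than the isocyanide. It reasoned that the product would have a genuine triple bond with a normal nitrogen lone pair, and that the siloxy group would do little. The step should run strongly downhill.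

Now to the height itself. Barriers are counted from the reactant at its lowest located minimum; unless something else is named they are given in electronic energy, in the gas phase, at ωB97M-V/def2-TZVP//B3LYP-D3(BJ)/def2-SVP. For this rearrangement the calculation finds a barrier in electronic energy above the reactant at its lowest located minimum at ωB97M-V/def2-TZVP//B3LYP-D3(BJ)/def2-SVP in the gas phase that comes to 37.1 kcal/mol. The blind forecast of 38.0 kcal/mol for the barrier in electronic energy above the reactant at its lowest located minimum at ωB97M-V/def2-TZVP//B3LYP-D3(BJ)/def2-SVP in the gas phase was 0.9 kcal/mol too high, which counts as a hit.

The same saddle point can also be quoted from a second starting point. Quoted that way, the step shows a barrier in electronic energy above the minimum at the reactant end of the path at ωB97M-V/def2-TZVP//B3LYP-D3(BJ)/def2-SVP in the gas phase that comes to 37.2 kcal/mol.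

Next, keep the same structures and change only the method used for the energy. With the saddle point and the minima on both sides kept as optimised at B3LYP-D3(BJ)/def2-SVP, the barrier in electronic energy above the reactant at its lowest located minimum in the gas phase comes to 42.1 kcal/mol at B3LYP-D3(BJ)/def2-SVP, 38.9 kcal/mol at B3LYP-D3(BJ)/6-31G(d), 42.1 kcal/mol at ωB97X-D/def2-SVP and 37.1 kcal/mol at ωB97M-V/def2-TZVP. Each of these can be set against the method with which the geometries were optimised. Set against B3LYP-D3(BJ)/def2-SVP, B3LYP-D3(BJ)/6-31G(d)//B3LYP-D3(BJ)/def2-SVP lowers the barrier, counted from the reactant at its lowest located minimum, by 3.2 kcal/mol, both in electronic energy in the gas phase. Set against B3LYP-D3(BJ)/def2-SVP, ωB97X-D/def2-SVP//B3LYP-D3(BJ)/def2-SVP moves the barrier, counted from the reactant at its lowest located minimum, by 0.0 kcal/mol, which counts as about the same, both in electronic energy in the gas phase.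

Solvent comes last, as two continuum models for each of two liquids. Going from the gas phase to a conductor-like polarizable continuum model of acetonitrile at B3LYP-D3(BJ)/def2-SVP, in electronic energy, moves the barrier, counted from the reactant at its lowest located minimum, by 0.2 kcal/mol, which counts as about the same, and going from the gas phase to the SMD (solvation model based on density) continuum model of acetonitrile at B3LYP-D3(BJ)/def2-SVP, in electronic energy, moves the barrier, counted from the reactant at its lowest located minimum, by 0.6 kcal/mol, which counts as about the same. For the second liquid, going from the gas phase to a conductor-like polarizable continuum model of toluene at B3LYP-D3(BJ)/def2-SVP, in electronic energy, moves the barrier, counted from the reactant at its lowest located minimum, by 0.1 kcal/mol, which counts as about the same, and going from the gas phase to the SMD (solvation model based on density) continuum model of toluene at B3LYP-D3(BJ)/def2-SVP, in electronic energy, moves the barrier, counted from the reactant at its lowest located minimum, by 0.3 kcal/mol, which counts as about the same.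

Finally, where does the step lead? The calculation reports a -19.7 kcal/mol reaction energy in electronic energy between the minima at the two ends of the path at ωB97M-V/def2-TZVP//B3LYP-D3(BJ)/def2-SVP in the gas phase. Beside it stands a -19.3 kcal/mol reaction energy in electronic energy between the minima at the two ends of the path at B3LYP-D3(BJ)/def2-SVP in the gas phase, and the calculation also holds a -19.8 kcal/mol reaction energy in electronic energy between the separate, relaxed molecules of the two sides at ωB97M-V/def2-TZVP//B3LYP-D3(BJ)/def2-SVP in the gas phase. The blind forecast of -22.0 kcal/mol for the reaction energy in electronic energy between the separate, relaxed molecules of the two sides at ωB97M-V/def2-TZVP//B3LYP-D3(BJ)/def2-SVP in the gas phase was 2.2 kcal/mol too low.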